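`s1c([cH:6][c:5]([N:3]([C:4]([C@H:1]2CC[C@H](C)CC2)=[O:2])[C@H:7]2C(N(CCCC2)C)=O)c1C(=O)O)C#CC(C)(C)C`

The atoms, every bond and the configuration at C7 and at the cyclohexane carbons remain the same on both sides of this step, and only the arrangement about one bond differs. The molecule is `s1c([cH:6][c:5]([N:3]([C:4]([C@H:1]2CC[C@H](C)CC2)=[O:2])[C@H:7]2C(N(CCCC2)C)=O)c1C(=O)O)C#CC(C)(C)C`. Attention goes to C4-N3, which joins the carbonyl carbon C4 to the nitrogen N3. The step is a turn about the carbon-nitrogen bond in an N-aryl amide. Reading outward, C4 holds O2 and C1, a carbon of a cyclohexane ring that carries a methyl group at the opposite ring position. N3 holds two further groups. C5 belongs to a thiophene ring: one ring neighbour of C5 bears a carboxylic acid, the other neighbour is C6, and the carbon beyond C6 bears an alkyne capped by a tertiary butyl group. C7 belongs to a lactam ring, standing beside the ring carbonyl, and the lactam nitrogen bears a methyl group. The neural network potential OrbMol v2 gave both geometries and energies. The drawing leaves several questions open. Which group on N3 lies on the side of O2 at each end? How far has the carbonyl turned at the top? Does C4-N3 stretch on the way? Does N3 stay spread in one plane or fold? Do the cyclohexane and thiophene rings hold their places? What does the passage cost, and how do the two minima compare? Take the ends first. The side of O2 is held by C7 in the starting form and by C5 in the final form. The angles then trace the passage. The dihedral angle O2-C4-N3-C7 reads 99° at the top of the barrier, against about 5° in the starting form and about 180° in the final form. The torsion O2-C4-N3-C5 goes from about 170° in the starting form to -94° at the top of the barrier and to about -5° in the final form. Now the amide bond itself. C4-N3 is 1.38 Å in the starting form, 1.44 Å at the top of the barrier and 1.38 Å in the final form. In the starting form the total of the bond angles around N3 is 359°, at the top of the barrier about 360°, in the final form 360°. The attached groups come next. At the top of the barrier C4-C1 is 1.51 Å; it is 1.51 Å in the starting form and 1.52 Å in the final form. At the top of the barrier the departure from flat about N3-C5 comes to about 70°; it is about 80° in the starting form and about 80° in the final form. C4-C1 turns as well on the way. The potential approximates ωB97M-V with def2-TZVPD. The energies of these forms complete the answer. Energies are gas-phase electronic energy, measured from the starting form. The turn passes over a barrier of 23.0 kcal/mol. The path began from one starting conformer. The second minimum sits 3.0 kcal/mol above the first. That second minimum faces a barrier of 20.0 kcal/mol for the way back. This walk covers one route of the amide bond. Only one of the two paths over the top was computed.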